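Let us put the molecule on the board and read it as drawn: `C[CH:3]([OH:2])[CH:5](C)[CH:8]=O`. C3 carries a methyl group and the hydroxyl oxygen O2. Its neighbour C5 carries a second methyl group and the aldehyde carbon C8, which is double-bonded to its own oxygen. So O2, C3, C5 and C8 make a chain of four atoms, with O2 at one end and C8 at the other. On the product side we have `C/[CH:3]=[CH:5]/C` and `O=[CH:8][OH:2]`.

What must happen can be read off the two sides. C8-O2 forms. C5-C8 breaks. C3-O2 breaks. C3-C5 rises to a double bond. At the transition state the reacting atoms form a ring of four atoms.

What would one expect from the drawing alone? A forecaster who saw only the structures reasoned that a redistribution of bonds around four centres should be costly, so the barrier was expected to be high. The forecaster thought of the hydroxyl oxygen as a nucleophile next to an electrophilic carbonyl carbon, so the closing of O2 onto C8 should come first. It reasoned that the departure of O2 from C3 would come only afterwards, because the cleavages would need the nascent acid fragment to take up electron density. The forecaster concluded that the path would run in two stages, an addition followed by a fragmentation. The forecaster judged that making and breaking would both stand midway at the saddle, so the transition state should be central.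

Now we walk the path ourselves, from the reactant end. Two conventions go on the board. For the energies, energies are given in electronic energy at B3LYP-D3(BJ)/def2-SVP in the gas phase, unless something else is named, and a barrier is counted from the minimum at the reactant end of the path. For the bonds, by bond order is meant the Wiberg bond order in the IAO basis, by charge the IAO charge.

We look at the start of the stretch and ask where the atoms of the ring stand there. In the calculation, at 1% of the stretch of the path in which the bonds change the electronic energy at B3LYP-D3(BJ)/def2-SVP in the gas phase is 11.3 kcal/mol above the minimum at the reactant end of the path, with C8-O2 at 2.13 Å (bond order 0.11), C5-C8 at 1.54 Å (0.94), C3-O2 at 1.45 Å (0.93).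

Next we move to the middle of the stretch and keep our eyes on the same three bonds of the ring. There at 50% of that stretch the energy is 53.1 kcal/mol, with C8-O2 at 1.65 Å (bond order 0.58), C5-C8 at 1.74 Å (0.69), C3-O2 at 1.92 Å (0.48).

Where along this stretch does each carbon-oxygen bond pass its midpoint? For the new bond, C8-O2 reaches half of its change at 49% of the stretch of the path in which the bonds change. For the old one, C3-O2 reaches half of its change at 50% of that stretch. The third bond has its own mark: C5-C8 reaches half of its change at 63% of that stretch.

That brings us to the question of sequence: the blind forecast that C8-O2 would change before C3-O2 along the path does not hold: along the path C8-O2 and C3-O2 change together. As for the number of stages, the forecast that the path would run in two stages does not hold: the path runs in one stage.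

Where is the top? The computed path says that the transition state lies at 57% of the stretch of the path in which the bonds change. The blind forecast that the transition state would be central holds: judged by how far the bond changes have come, the transition state is central.

How high is the top? The optimised saddle point corresponds to a barrier in electronic energy above the minimum at the reactant end of the path at B3LYP-D3(BJ)/def2-SVP in the gas phase that comes to 54.7 kcal/mol. A single-point energy on the same geometries yields a barrier in electronic energy above the minimum at the reactant end of the path at ωB97M-V/def2-TZVP//B3LYP-D3(BJ)/def2-SVP in the gas phase that comes to 58.2 kcal/mol. On the height, the blind forecast of 57.0 kcal/mol for the barrier in electronic energy above the minimum at the reactant end of the path at B3LYP-D3(BJ)/def2-SVP in the gas phase lies 2.3 kcal/mol over the calculated value.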